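Bonds to make and break, by atom label, all read off `CC[C:2](C)(C)[c:1]1[n:9][o:3][c:8](=O)[o:6]1>>CC[C:2](C)(C)[N:9]=[C:1]=[O:6].O=[C:8]=[O:3]`. The step drawn here, read from left to right, is a loss of carbon dioxide from a dioxazolone to an isocyanate (the Lossen type). C2-N9 is the one new bond, joining two atoms that are apart on the left side. C2-C1, N9-O3 and C8-O6 break, so three bonds are gone. The left side is one molecule, and it contains a five-membered ring. That ring runs C1, N9, O3, C8, O6 and back to C1; written with localised bonds, C1 is double-bonded to N9, and C8 carries a carbonyl oxygen outside the ring. N9 has just C1 and O3 as partners on the left, with no substituent of its own. C2 sits outside the ring on C1, carries an ethyl group and two methyl groups, and has no hydrogen. C2 passes from C1 to N9 with those three groups on it. The right side is two separate molecules. One is the isocyanate, a chain running C2, N9, C1, O6, in which C1-O6 rises to a double bond. The other is carbon dioxide, built from C8, its carbonyl oxygen and O3, in which O3-C8 rises to a double bond. One set of geometries, optimised at B3LYP-D3(BJ)/def2-SVP, serves both levels; reaction energies are differences between the separate, relaxed molecules of the two sides; the energies are electronic, in the gas phase. At M06-2X/def2-TZVP this step's reaction energy is -39.4 kcal/mol; at ωB97M-V/def2-TZVP it is -38.0 kcal/mol: the reaction energy shifts by +1.4 kcal/mol. Over 256 counted steps of this class, the shift has its median at +1.6 kcal/mol; +1.4 kcal/mol to +1.9 kcal/mol holds eight of ten; this step is among those counted and lies at the lower end of that span. As to a further step of the class, the reaction energy at ωB97M-V/def2-TZVP is estimated as the one at M06-2X/def2-TZVP plus 1.6 kcal/mol; the margin is 0.3 kcal/mol, that span's farthest reach from its median; that margin is on the change of level alone. Applied to this step, the rule turns -39.4 kcal/mol into -37.8 kcal/mol (plus 1.6 kcal/mol); the value computed at ωB97M-V/def2-TZVP is -38.0 kcal/mol; 0.2 kcal/mol apart, inside the margin.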